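`C[C:8](=[S:1])[O:6][c:7]1ccc(C2CC2)cc1>>C[C:8]([S:1][c:7]1ccc(C2CC2)cc1)=[O:6]`

`C[C:8](=[S:1])[O:6][c:7]1ccc(-c2cccc(C#N)c2)cc1>>C[C:8]([S:1][c:7]1ccc(-c2cccc(C#N)c2)cc1)=[O:6]`

The two reactions drawn here belong to one class: read from left to right, each is a 1,3 shift of an aryl group from oxygen to sulfur in O-aryl thiono compounds.

One thing differs between the two structures: the group on the ring carbon para to C7. In the cyclopropyl member that group is a ring of three carbons, joined to the arene through one of them. In the 3-cyanophenyl member it is a second benzene ring, joined directly by a carbon-carbon bond, with a cyano group meta to that link. Everything else in the drawings is shared, so one account of the reacting atoms covers both.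

Each reactant is a thiono ester: C8 carries a methyl group, is double-bonded to S1 and single-bonded to O6, and O6 is attached to the arene at C7. In the step drawn, C7-S1 forms and C7-O6 breaks. O6-C8 rises to a double bond, and C8-S1 drops to a single bond.

Position of the changed group: its point of attachment is three ring bonds from C7, so it stands on no atom that gains or loses a bond and on no neighbour of one. Each product is the thioester isomer of its reactant, with the arene now attached through S1 at C7 and the para group still in its place on the ring.

The numbers compared are electronic energies in the gas phase; at 1.0 kcal/mol or less a gap counts as too close to call; a barrier means, for both members, the height above the reactant at its lowest located minimum; one set of geometries, from B3LYP-D3(BJ)/def2-SVP, serves both levels.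

The cyclopropyl member comes to a barrier of 42.7 kcal/mol at B3LYP-D3(BJ)/def2-SVP, the 3-cyanophenyl member to one of 41.1 kcal/mol, a gap of 1.6 kcal/mol with the 3-cyanophenyl member as the lower.

The cyclopropyl member's barrier stands at 44.9 kcal/mol and the 3-cyanophenyl member's at 43.2 kcal/mol at ωB97M-V/def2-TZVP: the two lie 1.7 kcal/mol apart, and the 3-cyanophenyl member has the lower barrier.

From B3LYP-D3(BJ)/def2-SVP to ωB97M-V/def2-TZVP the cyclopropyl member's barrier moves by +2.2 kcal/mol and the 3-cyanophenyl member's by +2.1 kcal/mol: the gap (the 3-cyanophenyl member's barrier less the cyclopropyl member's) goes from -1.6 kcal/mol to -1.7 kcal/mol and so moves by 0.1 kcal/mol.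

Among 43 counted pairs that 48 reactions of the class form, by size, the median move is 1.8 kcal/mol for a barrier and 0.2 kcal/mol for a gap, and eight gaps of ten move by 0.5 kcal/mol or less; where the gap is called at B3LYP-D3(BJ)/def2-SVP, in 13 pairs, the order holds at ωB97M-V/def2-TZVP in 13, turns in none and is too close to call in none; this pair is one of those counted.

Should a further pair of this class come up, what the gap is at B3LYP-D3(BJ)/def2-SVP serves as the estimate at ωB97M-V/def2-TZVP, and eight of ten stay within 0.5 kcal/mol of that; against a gap's 0.2 kcal/mol, a barrier's own median move is 1.8 kcal/mol: twice as much or more; what is counted is what the change of level does to a pair's gap, not the error of either level.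

This pair's own move of the gap, 0.1 kcal/mol, lies within the 0.5 kcal/mol that covers eight cases of ten; the 3-cyanophenyl member has the lower barrier at B3LYP-D3(BJ)/def2-SVP and at ωB97M-V/def2-TZVP alike: the order holds.

How often such an estimate holds was counted on some computed cases of the class; for further cases it may hold less often.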